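`COc1ccc2c(c1)O[C@@H](c1cccs1)C[C:8]2=[O:4].[FeH2:5]<-1<-2(<-[C-]#[O+])<-[P:7](C(C)C)(C(C)C)CC[NH:6]2CC[P]1(C(C)C)C(C)C`

Hydrides H5a and H5b sit next to Fe5 in the iron pincer dihydride, which meets a methoxy thienyl chromanone; its ketone carbon C8 carries O4 within a six-membered ring containing an oxygen atom, and the thienyl group lies on the carbon beside that ring oxygen: `COc1ccc2c(c1)O[C@@H](c1cccs1)C[C:8]2=[O:4].[FeH2:5]<-1<-2(<-[C-]#[O+])<-[P:7](C(C)C)(C(C)C)CC[NH:6]2CC[P]1(C(C)C)C(C)C>>COc1ccc2c(c1)O[C@@H](c1cccs1)C[C@H:8]2[O-:4].[FeH+:5]<-1<-2(<-[C-]#[O+])<-[P](C(C)C)(C(C)C)CC[NH:6]1CC[P:7]2(C(C)C)C(C)C`. What happens here is the shift of a hydride from a pincer complex of iron to a carbonyl group, as far as the ion pair. The ligands on Fe5 at the start include carbon monoxide and an amine pincer with two diisopropylphosphino arms. The origin of the energies and structures is a neural network potential, OrbMol v2. By the drawing, C8-H5a forms, and Fe5-H5a breaks. The end of the step has O4 as an alkoxide on C8, with N6 and the phosphorus arms still on Fe5. At the start the two molecules lie together as a single complex. The complex was treated as a singlet throughout.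

The forecaster had the structures, the type of step, the method and a remark on the start, and no number. The forecaster reasoned that the opposed hydrides H5a and H5b each weakened the other's bond to Fe5, leaving H5a strongly hydridic and ready to leave. It judged that carbon monoxide drew some density from the metal yet stabilised the cation left behind, while the electron-rich phosphine arms helped Fe5 carry the developing positive charge. It regarded the ketone as a moderate acceptor, reasoned that the ring oxygen and methoxy group pushed density into the aryl carbonyl, and expected attack at C8 to cost conjugation and meet some ring hindrance, giving a real but modest barrier. It expected H6 to keep a hydrogen bond to O4 throughout, tightening as charge built on O4 and offsetting much of a charge separation that would otherwise be severe in the gas phase. The forecaster judged that this contact and electrostatic attraction held the product ion pair together, but that the metal was left unsaturated or only weakly bound by the alkoxide, and it placed the end slightly above the start. Because the step looked mildly uphill, it expected a somewhat late saddle, with Fe5-H5a well stretched and C8-H5a still short of a finished bond.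

The geometry of the saddle comes first. Bond lengths at the start and the end are left out, as too few were checked. At the transition state C8-H5a comes to 1.59 Å; the forecast of 1.55 Å for C8-H5a at the transition state was 0.04 Å too short. Fe5-H5a is 1.68 Å in the transition state; for Fe5-H5a in the transition state the guess stood at 1.72 Å, 0.04 Å too long. O4···H6 is 1.75 Å at the saddle, and N6-H6 reads 1.04 Å at the transition state. At the transition state O4-C8 is 1.26 Å, and Fe5-H5b is 1.54 Å in the transition structure. Fe5-N6 measures 2.06 Å at the transition state, and Fe5-P7 is 2.23 Å in the transition state. H6 stays on N6, and at the end it holds O4 in an ion pair, and its own move was not followed. At the end H5a still bridges to Fe5, a contact that is not drawn.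

OrbMol v2 was fitted to ωB97M-V/def2-TZVPD; a small network trained at that level on similar steps corrected the electronic energies. Electronic energies hold no zero-point energy, and a hydrogen moves in this step. The zero is the starting minimum, in gas-phase electronic energy. Reaching the transition state takes a 15.1 kcal/mol barrier. One conformer and arrangement of the partners was followed, and a lower one may exist. For the barrier the guess came to 12.0 kcal/mol, 3.1 kcal/mol too low. Counted from the start, the final form is 6.4 kcal/mol higher. On end minus start the forecaster offered 5.0 kcal/mol, which is 1.4 kcal/mol too low. The second minimum holds the ion pair behind a return barrier of 8.7 kcal/mol.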